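`CC(C)/[CH:7]=[CH:1]\[CH2:4][SiH3:6]`

Si6-C7 has to be made and Si6-C4 has to be broken: those are the two bonds to keep my eye on in this step. The reaction as drawn:

`CC(C)/[CH:7]=[CH:1]\[CH2:4][SiH3:6]>>CC(C)[C@H:7]([CH:1]=[CH2:4])[SiH3:6]`

As drawn, from left to right, this step is a 1,3-silyl shift of an allylsilane.

Reading the two sides slowly, atom by atom. In the reactant, Si6 sits on the methylene carbon C4, C4 is singly bonded to C1, and C1 is double-bonded to C7, which carries the isopropyl group. Si6 and C7 are separated by C4 and C1, so the new bond has to span that three-carbon chain. On the product side, Si6 sits on C7, which keeps its isopropyl group and now also carries the vinyl group made of C1 and C4. So C1-C7 drops to a single bond and C4-C1 rises to a double bond. The hydrogens all stay put: two on C4, one on C1, one on C7, three on Si6. Neither side has a formal charge. C7 is drawn as a stereocentre in the product, and C4 ends up as a terminal methylene carbon.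

Conventions for everything below: unless something else is named, an energy here is an electronic energy at B3LYP-D3(BJ)/def2-SVP in the gas phase, and a barrier is counted from the minimum at the reactant end of the path. By bond order is meant the Wiberg bond order in the IAO basis, by charge the IAO charge.

Note to self: at each point of the path, look at Si6 with its two carbons, C4 and C7. 2% into the stretch of the path in which the bonds change, the electronic energy at B3LYP-D3(BJ)/def2-SVP in the gas phase stands at 19.8 kcal/mol above the minimum at the reactant end of the path; Si6-C7 is 2.78 Å long (bond order 0.05), Si6-C4 is 1.94 Å long (0.84).

Where does the transition state lie? The transition state comes at 50% of the stretch of the path in which the bonds change.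

And how far have the bond changes come there? Judged by how far the bond changes have come at the transition state, 50% on average (under 40% early, over 60% late), the transition state is central; the per cent of the stretch says where it lies on the way, which is another measure.

How high is the climb? The step carries a barrier in electronic energy above the minimum at the reactant end of the path at B3LYP-D3(BJ)/def2-SVP in the gas phase that comes to 51.3 kcal/mol. Beside it stands a barrier in electronic energy above the minimum at the reactant end of the path at ωB97M-V/def2-TZVP//B3LYP-D3(BJ)/def2-SVP in the gas phase that comes to 49.3 kcal/mol. The path runs in one stage.

Over the top now, and back to Si6 with C7 and C4. 97% into the stretch of the path in which the bonds change, the electronic energy at B3LYP-D3(BJ)/def2-SVP in the gas phase stands at 23.4 kcal/mol above the minimum at the reactant end of the path; Si6-C7 is 2.00 Å long (bond order 0.80), Si6-C4 is 2.79 Å long (0.05).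

At 97% of that stretch the path is not yet at its end: the energy there lies 19.2 kcal/mol above the minimum at the product end of the path. The calculation gives a reaction energy of 4.2 kcal/mol in electronic energy between the minima at the two ends of the path at B3LYP-D3(BJ)/def2-SVP in the gas phase.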